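I start from the drawing: `C=C[N:9]=[N+:1]=[N-:6].CS(=O)(=O)[C:8](C)=[CH2:7]>>C=C[N:9]1[N:1]=[N:6][C@@:8](C)(S(C)(=O)=O)[CH2:7]1`. In the first molecule, N9 carries a vinyl group, and the nitrogen chain runs N9, N1, N6. In the second molecule, C8 carries a methyl group and a methylsulfonyl group. C7 is a methylene end with two hydrogens. The two ends of the nitrogen chain meet the two alkene carbons. N9 goes to C7, and N6 goes to C8. I count two new bonds: N9-C7 forms and N6-C8 forms. N9-N1 drops to a single bond, and C7-C8 drops to a single bond. In the product, N9, N1, N6, C8 and C7 make a ring of five atoms.

The step drawn here, read from left to right, is a 1,3-dipolar cycloaddition of an azide to an alkene.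

I take the geometry from B3LYP-D3(BJ)/def2-SVP: the saddle point and the minima on both sides were optimised there. At that saddle point the reacting atoms form a ring of five atoms. Every other level is a single point on those geometries. Now I have my questions. How large is the shift at each other level? How high is each barrier? And where do the two sides of the step lie at each level?

One convention comes before any number: unless something else is named, barriers are counted from the separated molecules and given in electronic energy, in the gas phase, at B3LYP-D3(BJ)/def2-SVP. I take the levels one functional after another, one basis set after another.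

The first change touches the basis set alone. Set against B3LYP-D3(BJ)/def2-SVP, B3LYP-D3(BJ)/def2-TZVP//B3LYP-D3(BJ)/def2-SVP raises the barrier, counted from the separated molecules, by 4.7 kcal/mol; both barriers are in electronic energy in the gas phase. Now method and basis set both change. Set against B3LYP-D3(BJ)/def2-SVP, M06-2X/6-31G(d)//B3LYP-D3(BJ)/def2-SVP raises the barrier, counted from the separated molecules, by 4.7 kcal/mol; both barriers are in electronic energy in the gas phase. Then I keep that method and change the basis set. Set against B3LYP-D3(BJ)/def2-SVP, M06-2X/def2-TZVP//B3LYP-D3(BJ)/def2-SVP raises the barrier, counted from the separated molecules, by 9.7 kcal/mol; both barriers are in electronic energy in the gas phase. The last stop brings a third method. Set against B3LYP-D3(BJ)/def2-SVP, ωB97M-V/def2-TZVP//B3LYP-D3(BJ)/def2-SVP raises the barrier, counted from the separated molecules, by 7.3 kcal/mol; both barriers are in electronic energy in the gas phase.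

Now the barriers themselves, in that same order. The barrier in electronic energy above the separated molecules in the gas phase, always with the saddle point and the minima on both sides as optimised at B3LYP-D3(BJ)/def2-SVP, comes to 11.7 kcal/mol at B3LYP-D3(BJ)/def2-SVP, 16.4 kcal/mol at B3LYP-D3(BJ)/def2-TZVP, 16.4 kcal/mol at M06-2X/6-31G(d), 21.4 kcal/mol at M06-2X/def2-TZVP and 19.0 kcal/mol at ωB97M-V/def2-TZVP.

I turn to the two ends of the step and keep the order. For forming `C=CN1C[C@](C)(S(C)(=O)=O)N=N1`, the calculation finds a reaction energy that comes to -34.8 kcal/mol in electronic energy between the separate, relaxed molecules of the two sides at B3LYP-D3(BJ)/def2-SVP in the gas phase. Next I have a reaction energy that comes to -26.6 kcal/mol in electronic energy between the separate, relaxed molecules of the two sides at B3LYP-D3(BJ)/def2-TZVP//B3LYP-D3(BJ)/def2-SVP in the gas phase. Then comes a reaction energy that comes to -39.2 kcal/mol in electronic energy between the separate, relaxed molecules of the two sides at M06-2X/6-31G(d)//B3LYP-D3(BJ)/def2-SVP in the gas phase. After that I write down a reaction energy that comes to -31.7 kcal/mol in electronic energy between the separate, relaxed molecules of the two sides at M06-2X/def2-TZVP//B3LYP-D3(BJ)/def2-SVP in the gas phase. I close with a reaction energy that comes to -34.7 kcal/mol in electronic energy between the separate, relaxed molecules of the two sides at ωB97M-V/def2-TZVP//B3LYP-D3(BJ)/def2-SVP in the gas phase.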